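`C[C:8]#[N+:9][O-:2].C[C:3](C)=[CH:4]C=O`

Two bonds have to be made: C8-C3 forms between the carbon of the nitrile oxide `C[C:8]#[N+:9][O-:2]` and the dimethyl-substituted alkene carbon of `C[C:3](C)=[CH:4]C=O`, and O2-C4 forms between the oxide oxygen and the alkene carbon that bears the aldehyde group. As drawn, no bond has to be broken outright. C3-C4 drops to a single bond, while the triple bond between C8 and N9 is drawn as a double bond in the product `C[C:8]1=[N:9][O:2][C@@H:4](C=O)[C:3]1(C)C`. The product holds a ring of five atoms, made of C8, N9, O2, C4 and C3. At the saddle point the reacting atoms form a ring of five atoms as well, with the aldehyde carbonyl group s-cis to the reacting C3-C4 double bond. How high does this saddle point lie, and above what? Before any number can answer, a convention is needed: what follows is electronic energy at ωB97M-V/def2-TZVP on geometries from B3LYP-D3(BJ)/def2-SVP in the gas phase wherever nothing else is named, with each barrier counted from the separated molecules. For this cycloaddition the calculation gives a barrier of 15.9 kcal/mol in electronic energy above the separated molecules at ωB97M-V/def2-TZVP//B3LYP-D3(BJ)/def2-SVP in the gas phase. Is this the one starting point from which two partners allow the count to be made? The same saddle point also comes out with a barrier of 23.4 kcal/mol in electronic energy above the complex of the two partners at ωB97M-V/def2-TZVP//B3LYP-D3(BJ)/def2-SVP in the gas phase. How far apart do the two starting points lie? As computed, counted from the complex of the two partners the barrier in electronic energy at B3LYP-D3(BJ)/def2-SVP in the gas phase is 9.5 kcal/mol higher than counted from the separated molecules. One caution: in a basis of this size each partner borrows the other's basis functions once the two are close, which lowers the complex and the transition state by a few kcal/mol against the separated molecules (basis-set superposition). What do the several methods make of the same, unchanged structures? Set side by side, keeping the structures of the saddle point and of the minima on both sides as B3LYP-D3(BJ)/def2-SVP gave them, the barrier in electronic energy above the separated molecules in the gas phase is 11.1 kcal/mol at B3LYP-D3(BJ)/def2-SVP, 9.7 kcal/mol at B3LYP-D3(BJ)/6-31G(d), 13.6 kcal/mol at PBE0-D3(BJ)/def2-TZVP, 16.0 kcal/mol at ωB97X-D/6-311+G(d,p) and 15.9 kcal/mol at ωB97M-V/def2-TZVP. How does each of these values stand against the one that heads the row? To begin with, going from B3LYP-D3(BJ)/def2-SVP to B3LYP-D3(BJ)/6-31G(d)//B3LYP-D3(BJ)/def2-SVP, in electronic energy in the gas phase, lowers the barrier, counted from the separated molecules, by 1.4 kcal/mol. Next, going from B3LYP-D3(BJ)/def2-SVP to PBE0-D3(BJ)/def2-TZVP//B3LYP-D3(BJ)/def2-SVP, in electronic energy in the gas phase, raises the barrier, counted from the separated molecules, by 2.5 kcal/mol. Finally, going from B3LYP-D3(BJ)/def2-SVP to ωB97X-D/6-311+G(d,p)//B3LYP-D3(BJ)/def2-SVP, in electronic energy in the gas phase, raises the barrier, counted from the separated molecules, by 4.9 kcal/mol.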